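`CC/[CH:7]=[CH:3]/[CH:5]=[CH2:4].N#C[C:2]#[CH:9]>>CC[C@H:7]1[CH:3]=[CH:5][CH2:4][C:2](C#N)=[CH:9]1`

`COB(OC)/[CH:7]=[CH:3]/[CH:5]=[CH2:4].N#C[C:2]#[CH:9]>>COB(OC)[C@@H:7]1[CH:3]=[CH:5][CH2:4][C:2](C#N)=[CH:9]1`

The two reactions drawn here belong to one class: read from left to right, each is a Diels-Alder reaction with an alkyne as the dienophile.

The single change between the two structures is the group on C7: an ethyl group in the ethyl member, a dimethoxyboryl group in the dimethoxyboryl member. The ethyl group is attached through its methylene carbon. The dimethoxyboryl group is attached through boron, which carries two methoxy groups. Everything else on the left-hand side is the same in both reactions. Each diene is an open chain running C7, C3, C5, C4, with C4 as its unsubstituted methylene end. The partner in both is a small alkyne, with a cyano group on C2 and a hydrogen on C9. Two bonds form in each reaction: C4-C2 and C7-C9. No bond breaks outright. C3-C7 and C4-C5 each drop to a single bond, C5-C3 rises to a double bond, and the triple bond C2-C9 becomes a double bond. The changed group therefore sits directly on a reacting atom, one that gains a bond. Each product is a six-membered carbon ring with double bonds at C5-C3 and C2-C9. C2 keeps the cyano group, C4 is a ring methylene, and C7 is a stereocentre carrying the ethyl or dimethoxyboryl group.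

One set of geometries, from the gas phase, serves both media; every barrier below is an electronic energy at B3LYP-D3(BJ)/def2-SVP; the zero of both barriers is the separated molecules; at 1.0 kcal/mol or less a gap counts as too close to call. In the gas phase the barrier is 13.4 kcal/mol for the ethyl member and 14.4 kcal/mol for the dimethoxyboryl member: 1.0 kcal/mol apart, and so too close to call. For the ethyl member the barrier in a conductor-like polarizable continuum model of acetonitrile is 12.7 kcal/mol, for the dimethoxyboryl member it is 15.0 kcal/mol, a gap of 2.3 kcal/mol with the ethyl member as the lower. The ethyl member's barrier moves by -0.7 kcal/mol from the gas phase to the conductor-like model of acetonitrile, the dimethoxyboryl member's by +0.6 kcal/mol: the gap (the dimethoxyboryl member's barrier less the ethyl member's) goes from +1.0 kcal/mol to +2.3 kcal/mol and so moves by 1.3 kcal/mol. Among 195 counted pairs that 214 reactions of the class form, barriers move by 0.7 kcal/mol in the median, gaps by 0.5 kcal/mol, each taken without its sign; in eight of ten pairs the gap moves by 0.9 kcal/mol at most; the order that is called in the gas phase, in 122 pairs, stands in the conductor-like model of acetonitrile in 108, is turned round in none and is too close to call in 14; the class's count takes in this pair too. For a further pair of this class, the estimate of the gap in the conductor-like model of acetonitrile is the gap in the gas phase, to within 0.9 kcal/mol in eight cases of ten; a barrier by itself moves by 0.7 kcal/mol in the median, more than a gap (0.5 kcal/mol) but less than twice as far; the 0.9 kcal/mol comes from the spread of the gaps' moves and says nothing of the error of the continuum model. This pair's gap moves by 1.3 kcal/mol, beyond the allowance of 0.9 kcal/mol; the order of the two is too close to call in the gas phase and called in the conductor-like model of acetonitrile, with the ethyl member the lower.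

How often such an estimate holds was counted on some computed cases of the class; for further cases it may hold less often.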